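I start with what the forecaster could see. It had the structures, the list of bonds that change, the level and the medium. It had no number from the calculation. I put myself in the same seat and read the drawing.

The reactant is `COC(=O)[CH2:6][CH2:7][Se@@:9](C)=[O:1]`. Selenium Se9 carries a methyl group, the oxygen O1 and the methylene carbon C7. C7 is joined to C6. C6 carries H6 and sits next to the ester group. The products are `COC(=O)[CH:6]=[CH2:7]` and `C[Se:9][OH:1]`. So I can list what must happen. H6-O1 forms. H6-C6 breaks. C7-Se9 breaks. C6-C7 rises to a double bond, and Se9-O1 drops to a single bond. The reacting atoms O1, H6, C6, C7 and Se9 make a ring of five atoms. In the transition state, the ester carbonyl group is s-trans to the forming C6-C7 double bond. That is all I have to go on.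

Now the forecaster's reasoning. The forecaster pictured O1 as an internal base that would reach across the ring for H6. It reasoned that the oxygen on selenium should be polarized and basic. It thought the carbon-selenium bond would be long and weak and should give way readily. The forecaster argued that H6 should be acidic next to the ester group. It expected the forming double bond to be stabilized by the neighbouring carbonyl group. The forecaster concluded that the barrier should be low. For the geometry, it expected a stretched C7-Se9 and a stretched H6-C6 at the saddle point. It guessed that H6 would sit roughly midway between C6 and O1. The forecaster held that partly broken and partly formed bonds would balance, so that the transition state should lie near the middle of the path.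

I move to the calculation, geometry before energy. I need the resting lengths as a reference. The calculation gives an H6-C6 distance of 1.10 Å at the reactant end of the path and a C7-Se9 distance of 2.01 Å. At the saddle point it gives 1.25 Å for H6-O1 and 1.37 Å for H6-C6 and 2.30 Å for C7-Se9 at the transition state. The ring is worth a look too, and the calculation gives an angle H6-C6-C7-Se9 of 1° at the transition state.

How far has each bond come? I need a convention here: charges are IAO charges and bond orders are Wiberg bond orders in the IAO basis, at B3LYP-D3(BJ)/def2-SVP. For the hydrogen, H6-C6 stands at 54% of its change in bond order at the transition state, and H6-O1 stands at 51% of its change in bond order. I commit to that pair: along the path H6-C6 and H6-O1 change together. Then selenium: C7-Se9 stands at 30% of its change in bond order at the transition state. I set the two breaking bonds side by side, and the bond order of H6-C6 at the transition state, 0.44, is smaller than that of C7-Se9, 0.59. The carbon pair shows C6-C7 with a bond order of 1.25 at the transition state. As a whole, on average the three forming and breaking bonds stand at 45% of their change in bond order. The calculation also gives a synchronicity of 0.83 at the transition state, and the path runs in one stage.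

What about the charges on the carbon that gives up H6? The calculation gives C6 with a charge of -0.29 e at the reactant end of the path. At the saddle point it gives C6 with a charge of -0.35 e at the transition state and H6 with a charge of 0.25 e.

Now the energy. The convention comes in here: what follows is electronic energy at ωB97M-V/def2-TZVP on geometries from B3LYP-D3(BJ)/def2-SVP in the gas phase wherever nothing else is named, with each barrier counted from the minimum at the reactant end of the path. The climb comes out as a barrier of 19.3 kcal/mol in electronic energy above the minimum at the reactant end of the path at ωB97M-V/def2-TZVP//B3LYP-D3(BJ)/def2-SVP in the gas phase. Across the whole step the calculation gives a reaction energy of -2.3 kcal/mol in electronic energy between the minima at the two ends of the path at ωB97M-V/def2-TZVP//B3LYP-D3(BJ)/def2-SVP in the gas phase.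

I go through the guesses one by one. On the height of the climb, the blind forecast of 18.0 kcal/mol for the barrier in electronic energy above the minimum at the reactant end of the path at ωB97M-V/def2-TZVP//B3LYP-D3(BJ)/def2-SVP in the gas phase came out 1.3 kcal/mol too low, which counts as a hit. On the bond to hydrogen, the blind forecast of 1.35 Å for H6-C6 at the transition state came out 0.02 Å too short, which counts as a hit. On the bond to selenium, the forecast of 2.35 Å for C7-Se9 came out 0.05 Å too long, which counts as a hit. On the place of the saddle point along the path, the blind forecast that the transition state would be central holds: this is a central transition state.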